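Start with what is drawn. The ether `[CH2:12]=[CH:3][CH2:1][O:2][c:5]1[cH:4][cH:6][c:10](C(F)(F)F)[cH:13][cH:8]1` has an allyl group on O2 and a trifluoromethyl group on C10, the ring carbon opposite the oxygen-bearing C5. C4, next to C5, carries only a hydrogen. In the step O2-C1 breaks and C4-C12 forms, which gives the dienone `[CH2:1]=[CH:3][CH2:12][C@@H:4]1[CH:6]=[C:10](C(F)(F)F)[CH:13]=[CH:8][C:5]1=[O:2]` with a carbonyl group at C5 and the allyl group on a tetrahedral C4. The six reacting atoms O2, C1, C3, C12, C4 and C5 make up the ring of the transition state, and its shape is a chair.

The forecaster reasoned that rearrangements of plain allyl aryl ethers should be slow without heating. It reasoned that the trifluoromethyl group would pull electron density from C4 and from the oxygen lone pair, so that the barrier should lie a little above that of the unsubstituted ether. For the reaction energy, the forecaster argued that the new carbonyl group and the new carbon-carbon bond would only partly repay the loss of the intact benzene ring. It therefore expected a mildly endothermic step.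

Before any energy, the convention: the level is ωB97M-V/def2-TZVP//B3LYP-D3(BJ)/def2-SVP in the gas phase and the energies are given in electronic energy, unless something else is named; a barrier is counted from the reactant at its lowest located minimum. For the climb to the saddle point the calculation gives a barrier of 40.7 kcal/mol in electronic energy above the reactant at its lowest located minimum at ωB97M-V/def2-TZVP//B3LYP-D3(BJ)/def2-SVP in the gas phase. On the barrier: the blind forecast of 33.0 kcal/mol for the barrier in electronic energy above the reactant at its lowest located minimum at ωB97M-V/def2-TZVP//B3LYP-D3(BJ)/def2-SVP in the gas phase came out 7.7 kcal/mol too low. On the energy of the dienone, the blind forecast of 4.0 kcal/mol for the reaction energy in electronic energy between the separate, relaxed molecules of the two sides at ωB97M-V/def2-TZVP//B3LYP-D3(BJ)/def2-SVP in the gas phase came out 6.1 kcal/mol too low.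

The same saddle point can be quoted in other kinds of energy. As for vibrations, going from electronic energy to electronic energy with zero-point energy lowers the barrier by 1.5 kcal/mol. One step on, going from electronic energy to enthalpy lowers the barrier by 1.8 kcal/mol. With the entropy term included the calculation gives a barrier of 40.6 kcal/mol in free energy (harmonic, 1 atm) above the reactant at its lowest located minimum at ωB97M-V/def2-TZVP//B3LYP-D3(BJ)/def2-SVP in the gas phase. With the soft vibrations handled differently, going from electronic energy to free energy (low modes after Grimme, 1 atm) moves the barrier by 0.7 kcal/mol, which counts as about the same. The standard state of a free energy for dissolved species is a fixed reference concentration of one mole per litre in place of a reference pressure. With that reference the calculation gives a barrier of 40.6 kcal/mol in free energy (harmonic, 1 M) above the reactant at its lowest located minimum at ωB97M-V/def2-TZVP//B3LYP-D3(BJ)/def2-SVP in the gas phase.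

What remains is the point at which the climb begins. Here the calculation also gives a barrier of 40.1 kcal/mol in electronic energy above the minimum at the reactant end of the path at ωB97M-V/def2-TZVP//B3LYP-D3(BJ)/def2-SVP in the gas phase.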